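`[CH3:3][c:2]1cc[c:4]([n:9]1-[c:7]1[c:5]2[n:6]cn(C[C@@H](CN3CCN(CC3)C(c3ccccc3)c3ccccc3)O)c2nc[n:1]1)[CH3:8]`

The part that moves is the pyrrole ring on the purine, held by the single bond N9-C7: `[CH3:3][c:2]1cc[c:4]([n:9]1-[c:7]1[c:5]2[n:6]cn(C[C@@H](CN3CCN(CC3)C(c3ccccc3)c3ccccc3)O)c2nc[n:1]1)[CH3:8]`. The step is the passage of two joined aromatic rings through a common plane. Around N9-C7, C5 belongs to a fused ring, N1 is bare, C4 bears a methyl group and C2 bears a methyl group. Both geometries and energies stem from OrbMol v2 (a neural network potential). Going through the plane brings C4 past N1 and C2 past C5. Keep an eye on H8 and H3, which sit on the methyl groups of C4 and C2, and on N6, which is bonded to C5 in the fused five-membered ring.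

The forecaster saw that the flat form pushed both methyl groups into the purine edge, though the outward splay of a five-membered ring made that clash milder than in a comparable six-membered biaryl. On the C4 side the contact looked soft: the methyl met only the lone pair of N1, with no hydrogen to collide with, and one of its hydrogens could even lean toward the nitrogen. The C2 methyl, facing C5 and N6 beyond it, seemed the harder contact, and the forecaster gave it most of the work, even with N6 set back by the fused ring. Stretching of N9-C7, wider exocyclic angles and methyl groups bent out of plane were expected to pay for the passage. Conjugation between the electron-rich pyrrole and the electron-poor pyrimidine ring argued for some flattening at the start, but sterics still dominated, leaving the rings well twisted. The barrier was pictured as moderate, well above that of an unhindered biaryl and far short of stable atropisomer territory, with the distant chiral side chain playing no part.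

Counting starts at the first minimum, in gas-phase electronic energy, save where noted. The computation finds a barrier of 8.0 kcal/mol in electronic energy. The barrier comes from a single initial conformer. For the barrier in electronic energy the forecast was 11.0 kcal/mol, 3.0 kcal/mol too high. The thermal terms give 9.5 kcal/mol as the free energy of activation at 298 K (Grimme's treatment of low modes). End minus start comes to 0.8 kcal/mol in electronic energy, and the two count as level. In free energy at 298 K, end minus start is 0.5 kcal/mol. The potential was built to copy ωB97M-V with def2-TZVPD. The twist about N9-C7 reads 4° at the top, against about 45° at the outset and about 45° at the finish. On the twist at the start the forecaster named 70°, which is about 25° too wide. The dihedral angle C4-N9-C7-C5 is 174° at the top. Where C4 passes N1, H8···N1 closes to 2.49 Å at the top. At the top, where C2 meets C5, H3···N6 is down to 2.38 Å. N9-C7 stays at 1.40 Å throughout. The angle N9-C7-C5 runs from 124° through 129° at the top to 123°. The passage with C4 facing C5 was not computed.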